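Groups on the reacting atoms, read straight off the drawing `C=C[C:3]#[N+:1][O-:6].CC[C:9]#[C:2]C(=O)OC>>C=C[c:3]1[n:1][o:6][c:9](CC)[c:2]1C(=O)OC`: a vinyl group on C3, an ethyl group on C9, a methyl ester group on C2. As drawn, from left to right, this step is a 1,3-dipolar cycloaddition of a nitrile oxide to an alkyne. The nitrile oxide is the chain C3, N1, O6, with C3-N1 drawn triple, a formal plus charge on N1 and a formal minus charge on O6. Its partner is an alkyne ester with C2-C9 drawn triple; C2 carries the ester carbonyl carbon directly, and C9 the methylene end of the ethyl group. On the right stands one molecule, an isoxazole: a five-membered ring of C3, N1, O6, C9 and C2, carrying no formal charges. Two bonds are new. C3-C2 joins the vinyl-bearing carbon to the ester-bearing carbon, and O6-C9 joins the oxygen of the former nitrile oxide to the ethyl-bearing carbon. C3-N1 and C2-C9, triple on the left, are ring bonds on the right. No atom is lost: every atom of the two reactants stands in the product. By reaction energy is meant the difference between the separate, relaxed molecules of the two sides; one set of geometries, optimised at B3LYP-D3(BJ)/def2-SVP, serves both levels; the energies are electronic, in the gas phase. The reaction energy of this step is -84.3 kcal/mol at M06-2X/def2-TZVP, -89.6 kcal/mol at ωB97M-V/def2-TZVP: the reaction energy shifts by -5.3 kcal/mol. In this class, with 231 steps counted, shifts run from -5.4 kcal/mol to -3.9 kcal/mol in eight cases of ten, with a median of -4.8 kcal/mol; this step, one of those counted, lies inside that span. Given a further step of the class, the class's rule gives that step's reaction energy at ωB97M-V/def2-TZVP as the one at M06-2X/def2-TZVP less 4.8 kcal/mol, allowing 0.9 kcal/mol, that span's farthest reach from its median; it is the shift's spread that the margin measures: how near either level comes to the true value is another matter. This step by the rule: -84.3 kcal/mol less 4.8 kcal/mol comes to -89.1 kcal/mol; the calculation at ωB97M-V/def2-TZVP has -89.6 kcal/mol, 0.5 kcal/mol away, inside the margin.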